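`O=[c:1]1[o:8][n:9][c:5](-[c:3]2c(F)c(F)c(F)c(F)c2F)[o:4]1>>O=[C:1]=[O:8].Fc1c(F)c(F)[c:3]([N:9]=[C:5]=[O:4])c(F)c1F`

`COc1cc[c:3](-[c:5]2[n:9][o:8][c:1](=O)[o:4]2)cc1>>COc1cc[c:3]([N:9]=[C:5]=[O:4])cc1.O=[C:1]=[O:8]`

Each of the two reactions drawn here, read from left to right, is a loss of carbon dioxide from a dioxazolone to an isocyanate (the Lossen type).

What stays the same in the pentafluorophenyl member and the 4-methoxyphenyl member is the ring: a five-membered ring of two carbons, two oxygens and one nitrogen, with an exocyclic carbonyl oxygen. Its atoms run C1, O8, N9, C5, O4 and back to C1. The carbonyl oxygen stands on C1, and an aryl group is joined to C5 through its ring carbon C3. The bond changes as drawn are common to both members. C3-N9 forms, while C3-C5, N9-O8 and C1-O4 break. C5-O4 rises to a double bond, and O8-C1 rises to a double bond. The one group that is changed is the aryl group on C5, which is pentafluorophenyl in one member and 4-methoxyphenyl in the other. C5 and C3, the two atoms that link this group to the ring, are both reacting atoms. In the pentafluorophenyl member, fluorine atoms occupy all five remaining positions of the aryl ring, two of them on the carbons next to C3. In the 4-methoxyphenyl member, the methoxy group stands on the ring carbon opposite C3, further off from the reacting atoms. Each member gives carbon dioxide, built from C1, O8 and the carbonyl oxygen, and an aryl isocyanate, in which C3 is bonded to N9, N9 to C5 and C5 to O4.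

All barriers here are electronic energies in the gas phase; no structure is optimised anew for either level: the geometries are those of B3LYP-D3(BJ)/def2-SVP; which barrier is the lower is said only for gaps over 1.0 kcal/mol; a barrier means, for both members, the height above the reactant at its lowest located minimum. For the pentafluorophenyl member the barrier at M06-2X/def2-TZVP is 45.1 kcal/mol, for the 4-methoxyphenyl member it is 49.4 kcal/mol: the pentafluorophenyl member has the lower barrier, by 4.3 kcal/mol. At ωB97M-V/def2-TZVP the calculation gives 40.4 kcal/mol for the pentafluorophenyl member and 44.8 kcal/mol for the 4-methoxyphenyl member: the two lie 4.4 kcal/mol apart, and the pentafluorophenyl member has the lower barrier. The pentafluorophenyl member's barrier moves by -4.7 kcal/mol from M06-2X/def2-TZVP to ωB97M-V/def2-TZVP, the 4-methoxyphenyl member's by -4.6 kcal/mol; the 4-methoxyphenyl member's barrier less the pentafluorophenyl member's makes a gap of +4.3 kcal/mol before the change and of +4.4 kcal/mol after, a move of 0.1 kcal/mol. Over 269 counted pairs, made of 190 reactions of this class, the same change of level moves a barrier by 4.6 kcal/mol in the median and a pair's gap by 0.1 kcal/mol, sizes without sign; eight of ten gaps move by 0.2 kcal/mol or less; of the 44 pairs whose gap is called at M06-2X/def2-TZVP, the order at ωB97M-V/def2-TZVP is the same in 42, the reverse in none and too close to call in 2; this pair is one of those counted. Should a further pair of this class come up, carry the gap over from M06-2X/def2-TZVP to ωB97M-V/def2-TZVP unchanged and allow 0.2 kcal/mol, which covers eight cases of ten; a single barrier is another matter: its median move, 4.6 kcal/mol, is at least twice the gap's, 0.1 kcal/mol; what is counted is what the change of level does to a pair's gap, not the error of either level. For this pair the gap's move is 0.1 kcal/mol: within the 0.2 kcal/mol that covers eight cases of ten; the order of the two holds, with the pentafluorophenyl member the lower at M06-2X/def2-TZVP as at ωB97M-V/def2-TZVP.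

How often such an estimate holds was counted on some computed cases of the class; for further cases it may hold less often.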